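The forecaster could see the structures, the bonds that change, the level and the medium. It could see no number of the calculation. I start where it started, with the step as drawn: `CO[C:5]([O:2][C@@H:8](c1ccncc1)[CH:3]=[CH2:1])=[CH2:6]>>CO[C:5](=[O:2])[CH2:6][CH2:1]/[CH:3]=[CH:8]\c1ccncc1`. The step drawn here, read from left to right, is a Claisen-type [3,3]-sigmatropic rearrangement of an allyl vinyl or allyl aryl ether, sulfide or amine.

I read the left side atom by atom. C5 carries a methoxy group, a double bond to C6 and a single bond to O2. O2 is bonded to C8. C8 bears the pyridine ring and C3, and C3 is double-bonded to C1. Now I read the changes. C6-C1 forms. O2-C8 breaks. C5-O2 rises to a double bond, so the ester group appears on the right. C6-C5 drops to a single bond. C8-C3 rises to a double bond, and C3-C1 drops to a single bond. The reacting atoms form a ring of six atoms. Its shape at the transition state is a boat: the six atoms lie roughly as in the boat form of cyclohexane. That is my frame.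

Now the forecaster's reasoning, in brief. The forecaster reasoned that the methoxy group on C5 would stabilize the developing carbonyl. It argued that this would lower the barrier. It thought the boat would cost energy from eclipsing. The forecaster reasoned that the pyridine ring on C8 would stabilize partial positive or radicaloid character at C8. From these points it inferred a definite barrier height for the boat path. C6-C1 should stay long at the saddle point because bond formation should lag. O2-C8 should be stretched, but it should stop short of cleavage. The forecaster judged that both partial bonds would lie between their reactant and product values. It concluded that neither side would dominate and that the transition state would be central.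

I turn to the calculation. I take the barrier, then the two lengths, then the place of the saddle point. The level is ωB97X-D/def2-TZVP//B3LYP-D3(BJ)/def2-SVP in the gas phase, the energies are given in electronic energy and a barrier is counted from the reactant at its lowest located minimum, unless something else is named. How high is the climb? Keeping the structures of the saddle point and of the minima on both sides as B3LYP-D3(BJ)/def2-SVP gave them, the barrier in electronic energy above the reactant at its lowest located minimum in the gas phase is 21.7 kcal/mol at B3LYP-D3(BJ)/def2-SVP, 27.9 kcal/mol at M06-2X/6-311+G(d,p), 27.8 kcal/mol at M06-2X/6-31G(d), 24.9 kcal/mol at PBE0-D3(BJ)/def2-SVP and 27.2 kcal/mol at ωB97X-D/def2-TZVP. The blind forecast of 27.0 kcal/mol for the barrier in electronic energy above the reactant at its lowest located minimum at ωB97X-D/def2-TZVP//B3LYP-D3(BJ)/def2-SVP in the gas phase lies 0.2 kcal/mol under the calculated value and counts as a hit. I note the whole step too. Next comes a reaction energy that comes to -39.2 kcal/mol in electronic energy between the reactant and the product, each at its lowest located minimum at ωB97X-D/def2-TZVP//B3LYP-D3(BJ)/def2-SVP in the gas phase.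

Now the geometry, starting with the new bond. It settles as C6-C1 at 1.55 Å at the product end of the path. The optimised structure has C6-C1 at 2.62 Å at the transition state. The forecast of 2.35 Å for C6-C1 is 0.27 Å shorter than the calculated value.

Then the bond that breaks. It starts as O2-C8 at 1.45 Å at the reactant end of the path. The saddle point has O2-C8 at 1.89 Å at the transition state. The forecast of 2.10 Å for O2-C8 is 0.21 Å longer than the calculated value.

How far have the bonds come? Charges are IAO charges and bond orders are Wiberg bond orders in the IAO basis, at B3LYP-D3(BJ)/def2-SVP. The two bonds I have just measured stand as C6-C1 with a bond order of 0.20 at the transition state and O2-C8 with a bond order of 0.46. At C5 I read C5-O2 with a bond order of 1.29 and C6-C5 with a bond order of 1.52. Along the chain from C8 to C1 I read C8-C3 with a bond order of 1.27 and C3-C1 with a bond order of 1.66. I put these on a scale. C6-C1 has covered 20% of the way to its product bond order, and O2-C8 has covered 49% of the way to its product bond order. On average the two forming and breaking bonds stand at 34% of their change in bond order, with a synchronicity of 0.59 at the transition state. The oxygen deserves one check, so I compare its charge at two points of the path. The calculation puts a charge of -0.38 e on O2 at the reactant end of the path and a charge of -0.46 e on O2 at the transition state. I commit to the sequence next. Along the path O2-C8 changes before C6-C1, and along the path the bonds change in one stage. As for the place of the saddle point on the path, the blind forecast that the transition state would be central does not hold: the saddle point is early.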